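How high is the barrier for this step? We turn to the drawing on the board.

`CC(=O)CCCC(C)(C)[C:4](CCC(C)=O)=[O:5].[IrH+:3]<-1<-2<-3<-4<-5([O:1]CC[NH:6]5C)<-[c]5(C)[c-]1([c]2([c]4(C)[c]53C)C)C>>CC(=O)CCCC(C)(C)[C@H:4](CCC(C)=O)[OH:5].[Ir+:3]1<-2<-3<-4<-5(<-[c]6([c]5(C)[c-]2(C)[c]3(C)[c]64C)C)[N:6](C)CC[O:1]1`

In kind, the step is a transfer of two hydrogens, one from iridium and one from nitrogen, to a carbonyl group. In the starting complex Ir3 bears pentamethylcyclopentadienyl and an amino alkoxide. H3 sits on Ir3 and H6 on N6, which also carries a methyl group. An ethylene bridge joins O1 to N6, and Ir3 completes the ring. The carbonyl of the partner is C4-O5, and each arm of C4 runs on to a further ketone, one of them through a carbon bearing a pair of methyl groups. The whole is neutral, as the charges drawn on the metal and on its ring cancel. The neural network potential OrbMol v2 produced both energies and geometries. At the start and at the end the two drawn molecules form a single complex. This is one step of the cycle, from a complex taken as formed. As drawn, C4-H3 and O5-H6 form, and Ir3-H3 and N6-H6 break.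

The forecaster saw the structures, the type of step, the method and a remark on the start, and no number. The forecaster took the metal hydride for electron rich, with the methylated ring and the anionic alkoxide both pushing density onto iridium, and judged the amine arm a fairly acidic source of H6. It pictured a concerted step outside the inner sphere of the metal, with H6 moving to O5 in the wake of H3 moving to C4. It weighed a weakly electrophilic dialkyl ketone, the quaternary carbon beside C4 pressing against the ring methyls, an encounter complex at the start whose attraction added to the climb, and a polar saddle point with nothing around it to stabilise it, against the contacts of the ketone arms and the strength of the hydride, and settled on a middling barrier. For the energy change it traded the carbonyl pi bond, the iridium-hydride bond and the nitrogen-hydrogen bond for new carbon-hydrogen and oxygen-hydrogen bonds, let the amido donate into the unsaturated metal, and judged the outcome a little uphill. It placed the saddle point early to central for the hydride, with C4-H3 still long and Ir3-H3 only somewhat stretched.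

We now take up the calculation. OrbMol v2 imitates ωB97M-V/def2-TZVPD; a small network trained at that level on like steps corrected its electronic energies. Zero-point energy is left out of the electronic energies, and a hydrogen moves in this step. Counting starts at the starting form, in gas-phase electronic energy. The step demands a climb of 18.4 kcal/mol to the saddle point. The start is one located arrangement of the partners, in one conformer, which need not be the lowest. The step ends 3.9 kcal/mol above its start. On the barrier the forecaster offered 13.0 kcal/mol, which is 5.4 kcal/mol too low. The forecast of 3.0 kcal/mol for end minus start was 0.9 kcal/mol too low.

We follow the hydride first. Ir3-H3 is 1.59 Å at the outset and 1.98 Å at the top. At the top C4-H3 is 1.20 Å, at the finish 1.10 Å. The angle Ir3-H3-C4 measures 150° at the top. The hydride still bridges metal and carbon at the transition state, nearer to carbon, while the proton is on the move. Now we take the proton. N6-H6 moves from 1.02 Å at the outset to 1.16 Å at the top. At the finish O5-H6 reads 0.98 Å. The saddle-point length of O5-H6 is left out, as the method fixes it less well. The carbonyl and the chelate complete the board. At the top O5-C4 is 1.34 Å; it is 1.22 Å at the outset and 1.42 Å at the finish. Ir3-N6 runs from 2.15 Å through 2.10 Å at the top to 1.97 Å, and Ir3-O1 goes from 2.09 Å through 2.01 Å at the top to 1.97 Å. We set the forecast lengths beside these. On C4-H3 in the transition structure the forecaster offered 1.58 Å, which is 0.38 Å too long. The forecast of 1.73 Å for Ir3-H3 at the saddle point turned out 0.25 Å too short.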